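`CC(=O)[C:2]#[N+:1][O-:4].CC[C:5]#[CH:7]`

Five atoms make up the ring where the bonds change: C2, N1 and O4 of one molecule, C5 and C7 of the other, in `CC(=O)[C:2]#[N+:1][O-:4].CC[C:5]#[CH:7]>>CC[c:5]1[c:2](C(C)=O)[n:1][o:4][cH:7]1`. The molecule holding C2, N1 and O4 is a nitrile oxide: C2 is triple-bonded to N1, N1 has the formal positive charge, and O4, on a single bond to N1, has the formal negative one. An acetyl group is attached to C2, its carbonyl carbon joined directly to that atom. The other molecule is a terminal alkyne: C5 and C7 share the triple bond, C7 carries a hydrogen and C5 an ethyl group. Two bonds form: C2-C5 forms between the carbon end of the nitrile oxide and the ethyl-bearing alkyne carbon, and O4-C7 forms between the oxygen end and the alkyne carbon with the hydrogen. Both triple bonds are lost: C2-N1 and C5-C7 end up as bonds of the new ring. The product is an isoxazole, with five ring atoms and no formal charges left. 47 reactions that we have computed ourselves make up a card (the numbers of one class's reactions, counted together) of this reaction's class: each is, as drawn, a 1,3-dipolar cycloaddition of a nitrile oxide to an alkyne; without exception they pair a nitrile oxide with a terminal alkyne; the card takes, of each reaction, the path that bonds the substituted carbon of the alkyne to the carbon end of the dipole. The setting: electronic energy, ωB97M-V/def2-TZVP//B3LYP-D3(BJ)/def2-SVP, the gas phase; a barrier is measured from the separated molecules. Half of the card's barriers lie under 14.2 kcal/mol, half over it; the middle eight tenths reach from 10.7 kcal/mol to 16.7 kcal/mol. With each member left out in turn, the median of the others misses its barrier by 1.9 kcal/mol on the mean and comes within two kcal/mol for 66% of them. This reaction's own estimate, made without it, is 14.4 kcal/mol. The barrier that the calculation finds for this reaction is 13.4 kcal/mol. That lies inside the span of the card's middle eight tenths. The estimate missed by 1.0 kcal/mol, too high; that is smaller than the card's mean error of 1.9 kcal/mol. At the saddle point, the card has C2-C5 between 2.20 Å and 2.29 Å in eight of ten reactions and estimates 2.25 Å; calculated: 2.26 Å; the card has O4-C7 between 2.26 Å and 2.39 Å in eight of ten reactions and estimates 2.32 Å; calculated: 2.39 Å.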